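Start with what sits on the reacting atoms in `C/[CH:7]=[CH:6]/[CH:1]=[CH2:2].CC[C:3]#[C:8]C(=O)C(F)(F)F>>CC[C:3]1=[C:8](C(=O)C(F)(F)F)[CH2:2][CH:1]=[CH:6][C@@H:7]1C`. On the left, C7 carries a methyl group and C2 is a bare methylene end. On the alkyne, C3 carries an ethyl group, and C8 carries a carbonyl group that bears a trifluoromethyl group. Which bonds must change? Two bonds form, C2-C8 and C7-C3, and they close a ring of six atoms. Read the rest off the product: C1-C6 rises to a double bond, C2-C1 and C6-C7 drop to single bonds, and C8-C3 drops to a double bond.

As drawn, from left to right, this step is a Diels-Alder reaction with an alkyne as the dienophile.

Turning an acyl group about its bond to the alkyne carbon can give more than one saddle point, and only one of them is given here, so its barrier is not shown to be the lowest; a check of eight reactions of amide, aldehyde, trifluoromethyl ketone and diester alkynes (b3lyp-d3bj with def2-svp, up to five starts each) found two to four, the two lowest about the same in height on six, close on two.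

What would you foresee from the drawing alone? The forecaster reasoned that the methyl group made the diene more electron-rich. It reasoned that the trifluoroacetyl group pulled density out of the triple bond. That pull should lower the empty alkyne orbital and shrink the gap to the filled diene orbital. The barrier should then fall below that of a plain diene and a bare alkyne. The forecaster expected a cost from bending the two alkyne substituents out of line. It also expected a penalty as the ethyl group on C3 and the methyl group on C7 approached each other. And the reaction energy? The forecaster reasoned that two pi bonds would become two sigma bonds. It thought the triple bond would give way to a more stable ring double bond. The forecaster expected an exothermic step.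

Now for the numbers. Throughout, energies are given in electronic energy at ωB97M-V/def2-TZVP//B3LYP-D3(BJ)/def2-SVP in the gas phase and a barrier is counted from the separated molecules, unless something else is named. How high is the saddle point? The calculation finds a 19.4 kcal/mol barrier at ωB97M-V/def2-TZVP//B3LYP-D3(BJ)/def2-SVP in the gas phase, in electronic energy, above the separated molecules. The blind forecast of 20.0 kcal/mol for the barrier in electronic energy above the separated molecules at ωB97M-V/def2-TZVP//B3LYP-D3(BJ)/def2-SVP in the gas phase came out 0.6 kcal/mol too high, which counts as a hit.

But which barrier do you mean? Zero-point energy is the vibrational energy that a molecule keeps even at absolute zero. With that term included, you have a 21.0 kcal/mol barrier at ωB97M-V/def2-TZVP//B3LYP-D3(BJ)/def2-SVP in the gas phase, in electronic energy with zero-point energy, above the separated molecules. Enthalpy gives you a 20.2 kcal/mol barrier at ωB97M-V/def2-TZVP//B3LYP-D3(BJ)/def2-SVP in the gas phase, in enthalpy, above the separated molecules. Free energy then brings a 35.3 kcal/mol barrier at ωB97M-V/def2-TZVP//B3LYP-D3(BJ)/def2-SVP in the gas phase, in free energy (harmonic, 1 atm), above the separated molecules. Grimme's treatment of the low modes yields a 35.6 kcal/mol barrier at ωB97M-V/def2-TZVP//B3LYP-D3(BJ)/def2-SVP in the gas phase, in free energy (low modes after Grimme, 1 atm), above the separated molecules. Change the standard state and you read a 33.4 kcal/mol barrier at ωB97M-V/def2-TZVP//B3LYP-D3(BJ)/def2-SVP in the gas phase, in free energy (harmonic, 1 M), above the separated molecules. With both changes made, you arrive at a 33.7 kcal/mol barrier at ωB97M-V/def2-TZVP//B3LYP-D3(BJ)/def2-SVP in the gas phase, in free energy (low modes after Grimme, 1 M), above the separated molecules.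

Now keep the geometries and change the method. One set of structures, the saddle point and the minima on both sides as optimised at B3LYP-D3(BJ)/def2-SVP, gives a barrier in electronic energy above the separated molecules in the gas phase of 12.6 kcal/mol at B3LYP-D3(BJ)/def2-SVP, 16.0 kcal/mol at M06-2X/6-31G(d), 11.5 kcal/mol at PBE0-D3(BJ)/def2-SVP, 18.7 kcal/mol at ωB97X-D/6-311+G(d,p) and 19.4 kcal/mol at ωB97M-V/def2-TZVP. Against the geometry's own level, what does each shift look like? Taking them one at a time, in electronic energy in the gas phase, the change from B3LYP-D3(BJ)/def2-SVP to M06-2X/6-31G(d)//B3LYP-D3(BJ)/def2-SVP raises the barrier, counted from the separated molecules, by 3.4 kcal/mol. Next, in electronic energy in the gas phase, the change from B3LYP-D3(BJ)/def2-SVP to PBE0-D3(BJ)/def2-SVP//B3LYP-D3(BJ)/def2-SVP lowers the barrier, counted from the separated molecules, by 1.1 kcal/mol. Then, in electronic energy in the gas phase, the change from B3LYP-D3(BJ)/def2-SVP to ωB97X-D/6-311+G(d,p)//B3LYP-D3(BJ)/def2-SVP raises the barrier, counted from the separated molecules, by 6.1 kcal/mol.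

Last, what does a continuum around the molecules do? The barrier, counted from the separated molecules, moves by 0.7 kcal/mol on the way from the gas phase into a conductor-like polarizable continuum model of acetonitrile, at B3LYP-D3(BJ)/def2-SVP, in electronic energy: the two values count as about the same. With the second model of that medium, the barrier, counted from the separated molecules, moves by 0.4 kcal/mol on the way from the gas phase into the SMD (solvation model based on density) continuum model of acetonitrile, at B3LYP-D3(BJ)/def2-SVP, in electronic energy: the two values count as about the same. Switching the medium, the barrier, counted from the separated molecules, moves by 0.3 kcal/mol on the way from the gas phase into a conductor-like polarizable continuum model of toluene, at B3LYP-D3(BJ)/def2-SVP, in electronic energy: the two values count as about the same. And with the second model there, the barrier, counted from the separated molecules, moves by 0.6 kcal/mol on the way from the gas phase into the SMD (solvation model based on density) continuum model of toluene, at B3LYP-D3(BJ)/def2-SVP, in electronic energy: the two values count as about the same.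

Where does the step lead? The path has a -57.0 kcal/mol reaction energy at ωB97M-V/def2-TZVP//B3LYP-D3(BJ)/def2-SVP in the gas phase, in electronic energy, between the minima at the two ends of the path. The geometry's own level shows a -56.9 kcal/mol reaction energy at B3LYP-D3(BJ)/def2-SVP in the gas phase, in electronic energy, between the minima at the two ends of the path. The step has a -60.6 kcal/mol reaction energy at ωB97M-V/def2-TZVP//B3LYP-D3(BJ)/def2-SVP in the gas phase, in electronic energy, between the separate, relaxed molecules of the two sides. The blind forecast of -45.0 kcal/mol for the reaction energy in electronic energy between the separate, relaxed molecules of the two sides at ωB97M-V/def2-TZVP//B3LYP-D3(BJ)/def2-SVP in the gas phase came out 15.6 kcal/mol too high.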